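Two bonds have to be made in `[CH2:5]=[S+:8][O-:9].C[C:3]#[C:4]c1ccc([N+](=O)[O-])cc1>>C[C:3]1=[C:4](c2ccc([N+](=O)[O-])cc2)[O:9][S:8][CH2:5]1`: C5-C3 and O9-C4. One new bond joins two carbons, the other joins oxygen to carbon. C5-S8 is drawn double on the left and single on the right, and C3-C4 is drawn triple on the left and double on the right. S8-O9 is drawn single on both sides. Nothing is drawn as lost: every atom of both partners stays in the one molecule on the right. In `[CH2:5]=[S+:8][O-:9]` the three atoms C5, S8 and O9 form a chain, with the formal positive charge on S8 and the formal negative charge on O9. In `C[C:3]#[C:4]c1ccc([N+](=O)[O-])cc1` C3 carries the methyl group and C4 carries the nitrophenyl ring. The methylene carbon C5 thus ends up joined to the methyl-bearing carbon C3, and O9 to the aryl-bearing carbon C4. The drawn product `C[C:3]1=[C:4](c2ccc([N+](=O)[O-])cc2)[O:9][S:8][CH2:5]1` holds a five-membered ring of three carbons, one sulfur and one oxygen. Going round it, the atoms run C3, C4, O9, S8, C5. The sulfur atom S8 stays in the ring between O9 and C5. The step drawn here, read from left to right, is a 1,3-dipolar cycloaddition of a sulfine (a thiocarbonyl oxide) to an alkyne.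

Energies and bond orders along the path carry two conventions. Barriers are counted from the complex of the two partners; unless something else is named they are given in electronic energy, in the gas phase, at B3LYP-D3(BJ)/def2-SVP. Bond orders are Wiberg bond orders in the IAO basis and charges are IAO charges.

Where does the transition state lie along the path? The transition state comes at 26% of the stretch of the path in which the bonds change, and judged by how far the bond changes have come, the transition state is early. The two pairs to look at are C5 with C3 and O9 with C4: at 26% of the stretch of the path in which the bonds change the electronic energy at B3LYP-D3(BJ)/def2-SVP in the gas phase is 19.3 kcal/mol above the complex of the two partners, with C5-C3 at 2.05 Å (bond order 0.43), O9-C4 at 2.57 Å (0.17). Which of the two new bonds has come further at this point? C5-C3 is further along than O9-C4 at the transition state. The height of this saddle point is the barrier of the step: the climb comes out as a barrier in electronic energy above the complex of the two partners at B3LYP-D3(BJ)/def2-SVP in the gas phase that comes to 19.3 kcal/mol. Beside it stands a barrier in electronic energy above the complex of the two partners at ωB97M-V/def2-TZVP//B3LYP-D3(BJ)/def2-SVP in the gas phase that comes to 27.0 kcal/mol.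

Do C5-C3 and O9-C4 change together or one after the other? Along the path O9-C4 lags behind C5-C3. C5-C3 reaches half of its change at 29% of the stretch of the path in which the bonds change, while O9-C4 reaches half of its change at 67% of that stretch. The path has a single stage. O9-C4 closes the ring at the oxygen end of the chain. Then, for C5-C3 and O9-C4, at 75% of the stretch of the path in which the bonds change the electronic energy at B3LYP-D3(BJ)/def2-SVP in the gas phase is 6.9 kcal/mol below the complex of the two partners, with C5-C3 at 1.55 Å (bond order 0.95), O9-C4 at 1.91 Å (0.65). At 75% of that stretch the path is not yet at its end: the energy there lies 46.8 kcal/mol above the minimum at the product end of the path. The calculation gives a -53.7 kcal/mol reaction energy in electronic energy between the minima at the two ends of the path at B3LYP-D3(BJ)/def2-SVP in the gas phase. The def2-SVP basis is too small for the bonds of oxidised sulfur. On the same geometries the more reliable ωB97M-V/def2-TZVP gives this step a reaction energy of -45.2 kcal/mol.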